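This case opens with what the forecaster had in hand: the reacting structures, the bonds that change and the conditions of the calculation. Every number of the calculation lay beyond its view. The step as drawn is `CC(C)([C@@H](c1ccc(Nc2ccc3ccccc3c2)cc1)n1ccnc1)[C:2](=O)[O-:8].C=C[CH2:6][Br:9]>>C=C[CH2:6][O:8][C:2](=O)C(C)(C)[C@@H](c1ccc(Nc2ccc3ccccc3c2)cc1)n1ccnc1.[Br-:9]`. The drawing shows a halide displacement at carbon by a carboxylate. In the reactants O8 belongs to the carboxylate of the substrate, whose carbon C2 is bonded to a quaternary carbon, and C6 is the methylene carbon of the allyl bromide, bonded to Br9. In the products O8-C6 is a new bond, C6-Br9 is lost, and Br9 is a bromide ion.

The forecaster pictured O8 attacking C6 from the rear with bromide leaving on the opposite side. It reasoned that C6 was a primary carbon open to attack and that the neighbouring vinyl group would help through its pi system. The forecaster thought that the quaternary carbon next to C2 would impose little penalty, since the oxygen would project beyond that group. The forecaster judged the carboxylate a modest nucleophile because its charge was spread over two oxygens. It also thought that the charge would enjoy some stabilisation among the reactants and that part of this would be lost at the saddle point. The forecaster concluded that a barrier would remain. It expected the step to release energy because bromide was a much weaker base than a carboxylate and a strong carbon-oxygen bond would form. The forecaster inferred a somewhat early transition state in which C6-Br9 would be stretched and O8-C6 would remain long.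

OrbMol v2 (a neural network potential) provided the energies and structures. Throughout, barriers start from the partners' complex, as gas-phase electronic energy, except where stated. For this step the calculation arrives at a barrier that comes to 14.6 kcal/mol. The blind guess of 12.0 kcal/mol for the barrier turned out 2.6 kcal/mol too low. The path started from a single initial conformer.

Turning to the bonds, Wiberg bond orders and charges are those of GFN2-xTB. The saddle point has O8-C6 with a bond order of 0.28 in the transition state, C6-Br9 with a bond order of 0.48 and C2-O8 with a bond order of 1.40.

The forming bond appears with O8-C6 at 1.46 Å at the path's product end and O8-C6 measuring 2.07 Å in the transition structure. The forecast of 2.05 Å for O8-C6 turned out 0.02 Å too short. For the breaking bond, the optimised structures have C6-Br9 measuring 1.98 Å at the path's reactant end and C6-Br9 measuring 2.46 Å at the saddle. The guess of 2.36 Å for C6-Br9 was 0.10 Å too short. The potential was trained to match ωB97M-V with def2-TZVPD.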